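`CC[CH:6]=[N+:9]=[N-:3].C[C:2]#[CH:1]>>CC[C@@H:6]1[N:9]=[N:3][CH:1]=[C:2]1C`

`CC[CH:6]=[N+:9]=[N-:3].c1ccc([C:2]#[CH:1])nc1>>CC[C@H:6]1[N:9]=[N:3][CH:1]=[C:2]1c1ccccn1`

One class holds both reactions shown: taken from left to right as drawn, either one is a 1,3-dipolar cycloaddition of a diazo compound to an alkyne.

Both members start from one diazo compound on the left-hand side: an ethyl group and a hydrogen stand on C6, and the chain C6, N9, N3 carries a formal plus charge on N9 and a formal minus charge on N3. Its partner in each reaction is an alkyne with a hydrogen on C1 and the varied group on C2: the methyl member has a methyl group there, the 2-pyridyl member a 2-pyridyl ring joined through the ring carbon next to the ring nitrogen. On the right-hand side of each reaction stands one neutral molecule, a ring of five atoms running C6, N9, N3, C1, C2. Two bonds form, C6-C2 and N3-C1, and these close the ring. No pair of atoms loses its bond outright: C6-N9 drops to a single bond, and C2-C1, a triple bond on the left-hand side, is a double bond on the right-hand side. The formal charges on N9 and N3 are gone. The one group that is changed stands on C2 on both sides, directly on an atom whose bonds change: on an alkyne carbon at the left, on a ring carbon bonded to C6 at the right.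

For both members the reaction energy is taken between the separate, relaxed molecules of the two sides, right-hand side less left-hand side; reactants and products keep the structures optimised at B3LYP-D3(BJ)/def2-SVP, at whichever level their energy is computed; lower means more negative or less positive, and a lower member is named only where the two differ by more than 1.0 kcal/mol; what is compared throughout is the electronic reaction energy in the gas phase.

The methyl member's reaction energy at M06-2X/def2-TZVP amounts to -53.5 kcal/mol, the 2-pyridyl member's to -58.2 kcal/mol; the difference comes to 4.7 kcal/mol, and the lower value belongs to the 2-pyridyl member.

Taken at ωB97M-V/def2-TZVP, the reaction energy is -58.1 kcal/mol in the methyl member's case and -62.8 kcal/mol in the 2-pyridyl member's; the 2-pyridyl member's reaction energy is the lower of the two, by 4.7 kcal/mol.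

Run the 2-pyridyl member's reaction forwards and the methyl member's backwards, on paper: the energy of that exchange is the 2-pyridyl member's reaction energy less the methyl member's.

Between M06-2X/def2-TZVP and ωB97M-V/def2-TZVP the shifts in reaction energy are -4.6 kcal/mol for the methyl member, -4.6 kcal/mol for the 2-pyridyl member; the difference is -4.7 kcal/mol both times: unchanged to the tenth.

The count for this class covers 566 pairs built from 491 reactions: signs aside, the median is 5.2 kcal/mol for a reaction energy's shift and 0.4 kcal/mol for a difference's change, and 0.7 kcal/mol bounds the change in eight pairs out of ten; a lower member can be named at M06-2X/def2-TZVP in 446 pairs: at ωB97M-V/def2-TZVP the same member is lower in 436, the other in none, and the call is too close in 10; this pair is one of the pairs counted for the class.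

If a pair is a new one of this class, take the difference at ωB97M-V/def2-TZVP to be its value at M06-2X/def2-TZVP: within 0.7 kcal/mol of that value eight times out of ten; the lower member stays the lower in 436 of 446 pairs that can be ranked; one reaction energy alone shifts by 5.2 kcal/mol in the median, at least double the 0.4 kcal/mol of a difference; agreement between the two settings is counted; the accuracy of either level is a separate matter.

The rule holds exactly here: the difference is the same to the tenth at both settings; at M06-2X/def2-TZVP as at ωB97M-V/def2-TZVP, the lower reaction energy belongs to the 2-pyridyl member.

How often such an estimate holds was counted on some computed cases of the class; for further cases it may hold less often.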